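How high is the barrier to the step drawn as `C1(N2CCCn3c([C@@H]2N(C)c2ccccc21)cc1c3ccc(OC[CH:2]=[CH2:5])[c:9]1)=O>>O1c2ccc3n4CCCN5[C@H](c4cc3[c:9]2[C@H:2](C1)[CH2:5])N(C)c1c(C5=O)cccc1`? The structures settle the bonds in question. In the reactant, C9 is a ring carbon of the aromatic system and carries the unpaired electron. Its neighbour in that ring bears the ether oxygen, and the oxygen is joined through a methylene group to the vinyl unit, whose C2 and C5 form the double bond. C2 bears one hydrogen and C5 is the terminal methylene group. In the product, C2 and C9 are bonded, C5-C2 is a single bond, and the unpaired electron is drawn on C5. One bond forms, C2-C9, and none breaks.

The change drawn is an attack of an aryl radical on an allyl group that makes a five-membered ring.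

The members of the new ring are two aromatic carbons, the ether oxygen, the methylene group and the vinyl carbon bonded to that methylene. The fused framework around them is drawn alike on both sides.

What do the two bonds look like on each side of the saddle point, and at the transition state itself? The reactant has C5-C2 of length 1.32 Å at the reactant end of the path. The computed saddle point shows a C2-C9 distance of 2.30 Å at the transition state and a C5-C2 distance of 1.35 Å in the transition state. The product structure has C2-C9 of length 1.52 Å in the path's last minimum and a C5-C2 distance of 1.48 Å at the product end.

That geometry leaves the energies open. Behind the coordinates and energies stands OrbMol v2 (a neural network potential). For the energies, the measure is gas-phase electronic energy, from the starting minimum. For this closure the calculation shows a barrier that comes to 2.4 kcal/mol. And what lies on the product side? This step has a reaction energy that comes to -33.9 kcal/mol between the path's two minima. The path started from one starting conformer. The potential aims to copy ωB97M-V/def2-TZVPD.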